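Which atoms of these two molecules join, and what does each of them carry into the product?

Start with the groups on and next to the reacting atoms, as the reaction shows them: `O=[C:7]=[C:5](Cl)Cl.CC(C)C[C:1]#[C:9]C(F)(F)F>>CC(C)C[C:1]1=[C:9](C(F)(F)F)[C:7](=O)[C:5]1(Cl)Cl`.

As drawn, from left to right, this step is a [2+2] cycloaddition of a ketene with an alkyne to a cyclobutenone.

The ketene is a chain of three atoms: the oxygen, C7 and C5, with a double bond on each side of C7. C5 is the end carbon of that chain, and it bears two chlorine atoms. The alkyne has C1 and C9 joined by a triple bond, and each of these two carbons carries one substituent. On C1 sits an isobutyl group, attached through its methylene carbon, whose neighbour is a branching carbon with two methyl groups. On C9 sits the trifluoromethyl group, its three fluorine atoms all on the one carbon attached to C9. Hydrogen stands on neither C1 nor C9.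

Two bonds form between the molecules. C5-C1 is one new bond, linking the carbon with the two chlorine atoms to the carbon with the isobutyl group. C7-C9 is the other new bond, linking the carbon with the oxygen to the carbon with the trifluoromethyl group. C5-C7 drops to a single bond, and C9-C1 drops to a double bond. The product has a ring of four carbon atoms.

As its zero a barrier has the separated molecules; nothing was optimised in a solvent model: the gas-phase geometries are kept, and the energy in such a model is computed on them as they are; the barriers told here are electronic energies, all at B3LYP-D3(BJ)/def2-SVP.

This step's barrier is 8.4 kcal/mol in the gas phase and 7.3 kcal/mol in a conductor-like polarizable continuum model of toluene: a change of -1.1 kcal/mol.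

With 102 steps of this class counted, the shifts centre on a median of -0.9 kcal/mol, with eight of ten inside -1.5 kcal/mol to -0.2 kcal/mol; this step is one of the counted; it lies within that span.

For a further step that belongs to this class, the barrier in the conductor-like model of toluene is estimated as the one in the gas phase less 0.9 kcal/mol; the margin on that is 0.7 kcal/mol, the farthest that the span runs from its median; the margin tells how well the one medium's barrier can stand in for the other's, nothing on the continuum model's accuracy; with 0.7 kcal/mol of margin on 0.9 kcal/mol, eight cases of ten share the sign of the shift, while its size runs from -1.5 kcal/mol to -0.2 kcal/mol: which way is settled, how far is not.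

With this step's own numbers the rule reads 8.4 kcal/mol less 0.9 kcal/mol, or 7.5 kcal/mol; the calculation in the conductor-like model of toluene gives 7.3 kcal/mol, a distance of 0.2 kcal/mol, inside the margin; had nothing been taken off, 1.1 kcal/mol would lie between the two.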